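The opening thought on seeing `[CH2:6]=[N+:9]=[N-:4].COc1cccc(C[C:8]#[CH:3])c1>>COc1cccc(C[C:8]2=[CH:3][N:4]=[N:9][CH2:6]2)c1` is of a ring of five atoms closing. C6 has to bond to C8, and N4 has to bond to C3. N9 carries the formal positive charge and N4 the formal negative one, and N9 stays in the ring between C6 and N4. On the way C6-N9 drops to a single bond, and C8-C3 drops from a triple to a double bond. C8 carries the methylene group that leads to the methoxyphenyl ring, while C3 carries a hydrogen.

As drawn, from left to right, this step is a 1,3-dipolar cycloaddition of a diazo compound to an alkyne. Partner A is `[CH2:6]=[N+:9]=[N-:4]`, which bears N4, C6 and N9, and partner B is `[CH:3]#[C:8]Cc1cccc(OC)c1`, which bears C3 and C8.

The forecaster reasoned that the carbon terminus of the diazo compound would be its more nucleophilic end. It reasoned that the alkyl group should enhance the partial positive character of C8. From these two thoughts one would expect C6-C8 to be the shorter of the two forming bonds at the transition state. The forecaster judged that both forming bonds should still be long at that point. The forecaster reasoned that the step should be strongly exergonic, and that this should bring the transition state before the midpoint in bond formation. The forecaster concluded that its overall character would be central, given the geometric reorganization needed. The forecaster assumed that the entropic cost of fixing the two partners would be largely paid in the weakly bound complex, and that the barrier should be counted from there.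

The optimised saddle point has a single imaginary frequency of 483i cm-1, and the reacting atoms form a ring of five atoms there. Along the path the bonds change in one stage. Of the stretching of the two forming bonds in the imaginary mode, C6-C8 makes up 67%.

Now the geometry of the carbon-carbon contact. The optimised structures give C6-C8 measuring 1.49 Å at the product end of the path and C6-C8 measuring 2.23 Å at the transition state. The forecast of 2.25 Å for C6-C8 is 0.02 Å longer than the calculated value and counts as a hit. The carbon-nitrogen contact comes next, with N4-C3 measuring 1.43 Å at the product end of the path and N4-C3 measuring 2.34 Å at the transition state. The forecast of 2.40 Å for N4-C3 is 0.06 Å longer than the calculated value and counts as a hit.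

Lengths alone leave open how far the bonds have come, and for that question the charges are IAO charges and the bond orders are of Wiberg's kind, in the IAO basis, at B3LYP-D3(BJ)/def2-SVP. The saddle point holds a C6-C8 bond order of 0.31 at the transition state and an N4-C3 bond order of 0.26. Inside the two partners the calculation shows a C6-N9 bond order of 1.32, a C8-C3 bond order of 2.56 and an N9-N4 bond order of 2.30. Measured against the whole path, C6-C8 has made 31% of its change in bond order, and N4-C3 has made 23% of its change in bond order. On average the two forming bonds stand at 27% of their change in bond order. On the place of the saddle point along the path, the blind forecast that the transition state would be central does not hold: the saddle point is early. Between the partners, partner A has given up 0.09 e of charge at the transition state, and partner B has taken up 0.09 e of charge at the transition state.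

The energies remain. Unless the sentence names something else, read every energy as free energy (harmonic, 1 atm) at ωB97M-V/def2-TZVP on geometries from B3LYP-D3(BJ)/def2-SVP in the gas phase and every barrier as measured from the complex of the two partners. Across the whole step the calculation gives a -44.5 kcal/mol reaction energy between the minima at the two ends of the path, in free energy (harmonic, 1 atm) at ωB97M-V/def2-TZVP//B3LYP-D3(BJ)/def2-SVP in the gas phase. The cost of reaching the saddle point can be divided between the partners and their contact: the 17.1 kcal/mol of electronic energy to distort partner A, the 9.6 kcal/mol of electronic energy to distort partner B and the electronic interaction energy of -14.5 kcal/mol between them add up to the barrier of 12.2 kcal/mol in electronic energy above the separated molecules at B3LYP-D3(BJ)/def2-SVP in the gas phase. For the climb itself, the calculation arrives at a barrier that comes to 24.5 kcal/mol above the complex of the two partners, in free energy (harmonic, 1 atm) at ωB97M-V/def2-TZVP//B3LYP-D3(BJ)/def2-SVP in the gas phase. The blind forecast of 25.0 kcal/mol for the barrier in free energy (harmonic, 1 atm) above the complex of the two partners at ωB97M-V/def2-TZVP//B3LYP-D3(BJ)/def2-SVP in the gas phase lies 0.5 kcal/mol over the calculated value and counts as a hit.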